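In `COC(=O)C[N+:5](=[CH2:8])[O-:1]` the nitrogen N5 bears a (methoxycarbonyl)methyl group, a methylene that carries an ester group; in `c1ccc([N+:5](=[CH2:8])[O-:1])cc1` it bears a phenyl group directly. Everything else about the two molecules is alike: N5 is double-bonded to the methylene carbon C8 and single-bonded to the oxygen O1, with a formal positive charge on N5 and a formal negative charge on O1. The partner in both cases is `C/[CH:2]=[CH:9]\OC(F)(F)F`, whose double bond joins C2, bearing a methyl group, to C9, bearing a trifluoromethoxy group. The two reactions read `COC(=O)C[N+:5](=[CH2:8])[O-:1].C/[CH:2]=[CH:9]\OC(F)(F)F>>COC(=O)C[N:5]1[CH2:8][C@H:2](C)[C@H:9](OC(F)(F)F)[O:1]1` and `c1ccc([N+:5](=[CH2:8])[O-:1])cc1.C/[CH:2]=[CH:9]\OC(F)(F)F>>C[C@@H:2]1[CH2:8][N:5](c2ccccc2)[O:1][C@@H:9]1OC(F)(F)F`. Two bonds form, C8-C2 and O1-C9, and a ring of five atoms closes: N5, C8, C2, C9 and O1. C8-N5 and C2-C9 each drop to a single bond. The varied group stands on N5, which gains no new bond; N5 lies next to C8 and O1, the two atoms of the dipole that do.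

How high is the barrier for each group? Do the two forming bonds differ at the transition state? And where does each reaction end?

Here the level is ωB97M-V/def2-TZVP//B3LYP-D3(BJ)/def2-SVP in the gas phase, energies are told in electronic energy and a barrier is measured from the separated molecules, save where something else is named. Turning to the barrier, from the phenyl member to the (methoxycarbonyl)methyl member the barrier in electronic energy above the separated molecules at ωB97M-V/def2-TZVP//B3LYP-D3(BJ)/def2-SVP in the gas phase goes up by 2.5 kcal/mol, from 9.5 kcal/mol to 12.0 kcal/mol.

Now the transition states. In each member the reacting atoms form a ring of five atoms, and the arrangement is exo. Bond orders are Wiberg bond orders in the IAO basis, at B3LYP-D3(BJ)/def2-SVP. On the position along the path, the transition state is early in both members. Reading the two forming bonds one at a time, C8-C2 and then O1-C9, the two members are about the same in the mean share of their change in bond order that the two forming bonds have made, the share of its change in bond order that C8-C2 has made, the share of its change in bond order that O1-C9 has made and the synchronicity, all at the transition state.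

The ends of the two paths come next. In each product N5 is a neutral nitrogen with three single bonds, to C8, O1 and the varied group. For the step as a whole, the reaction energy in electronic energy between the separate, relaxed molecules of the two sides at ωB97M-V/def2-TZVP//B3LYP-D3(BJ)/def2-SVP in the gas phase for the (methoxycarbonyl)methyl member, -43.5 kcal/mol, is higher than that for the phenyl member, -44.8 kcal/mol. For a second view of the two barriers, the barrier in electronic energy above the separated molecules at B3LYP-D3(BJ)/def2-SVP in the gas phase for the phenyl member, 3.9 kcal/mol, is lower than that for the (methoxycarbonyl)methyl member, 5.5 kcal/mol.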